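`C[C:6](N/C=N\N)=[O:3].[H][H]`

The carbonyl carbon C6 carries a methyl group and a nitrogen that bears one hydrogen, and its doubly bonded oxygen O3 carries nothing further; the partner is a hydrogen molecule, Ha joined to Hb: `C[C:6](N/C=N\N)=[O:3].[H][H]>>C[CH:6](N/C=N\N)[OH:3]`. The class of this step gathers steps that start from two molecules, drawn from a public data set and recomputed at one level, in each of which, as here, a carbon-hydrogen bond forms, a hydrogen-oxygen bond forms, a hydrogen-hydrogen bond breaks and a carbon-oxygen double bond becomes a single bond. Membership goes by the changing bonds and by which of them share an atom, not by what else the molecules bear; the largest member has 9 non-hydrogen atoms.

In this step C6 is the carbonyl carbon of an amide. Its nitrogen is bonded to a carbon that bears one hydrogen, and that carbon is doubly bonded to a second nitrogen. A third nitrogen, with two hydrogens, ends the chain. The molecule is neutral as drawn, and so is its partner, which bears no group at all and offers only its two atoms and the single bond between them. The reacting atoms are therefore the two ends of the carbonyl group and the two hydrogens. C6-Hb forms, O3-Ha forms, Ha-Hb breaks and C6-O3 drops to a single bond, in the same step. At the saddle point C6, O3, Ha and Hb form a ring of four atoms. New in the product are the hydrogen Hb on C6, which now bears the methyl group, the nitrogen, O3 and Hb through four single bonds, and the hydrogen Ha on O3, which makes a hydroxyl group.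

Measured from the separated molecules, the two barriers share one level, B3LYP-D3(BJ)/def2-SVP, which also gave geometries and harmonic frequencies; each gas counts as ideal, 1 atm, 298.15 K; in this class two molecules meet at the saddle point. Three terms lead from the electronic barrier to the free energy of activation: zero-point energy, thermal enthalpy, and minus the temperature times the entropy, each as a change. This step's barrier is 62.3 kcal/mol in electronic energy and 70.9 kcal/mol in free energy: a correction of +8.6 kcal/mol. Taken alone the entropy term amounts to +9.5 kcal/mol; joining two freely moving molecules into one unit at the saddle point trades translation and rotation for vibration. 44 steps counted for the class: a median correction of +8.9 kcal/mol, four in five between +8.0 kcal/mol and +10.2 kcal/mol; this step's correction lies inside that range. With only the electronic barrier of a further step in hand: add 8.9 kcal/mol, keep 1.3 kcal/mol as margin; at least four of five counted steps lay inside. Checked on this step itself: 71.2 kcal/mol from the rule, 70.9 kcal/mol from the calculation, a distance of 0.3 kcal/mol, inside the margin.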